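The forecaster thought first of the ring that had to close. I put the drawing in front of me: `C[N+:2](=[CH2:5])[CH2-:1].C[C:8](C)=[CH:3]OC(F)(F)F>>C[N:2]1[CH2:5][C:8](C)(C)[C@H:3](OC(F)(F)F)[CH2:1]1`. As drawn, from left to right, this step is a 1,3-dipolar cycloaddition of an azomethine ylide to an alkene. Partner A is `[CH2:5]=[N+:2]([CH2-:1])C`, which bears C1, N2 and C5, and partner B is `C[C:8](C)=[CH:3]OC(F)(F)F`, which bears C3 and C8.

I read the drawing atom by atom. N2 carries a methyl group and is bonded to both C1 and C5. C3 carries the trifluoromethoxy group. C8 carries two methyl groups. Two bonds form, C5-C8 and C1-C3. The new ring holds five atoms: C1, N2, C5, C8 and C3. The double bond between C8 and C3 drops to a single bond, and so does the one between N2 and C5.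

Now I follow the forecaster's reasoning, one step at a time. The forecaster judged the ylide to be a strong electron donor. It reasoned that the oxygen on C3 would normally make the alkene electron-rich too. It reasoned that the trifluoromethyl group would drain that donor strength. It concluded that the alkene would be roughly neutral electronically. The forecaster expected weak polarization between the partners to keep the barrier from being very low. It expected the unstabilized ylide to keep the barrier from being high.

Next I take the two forming bonds. The forecaster mistook C1 for the nucleophilic end, though the two ends of this symmetric ylide are equivalent by resonance, and reasoned that C1 would seek C3. It thought C3 would be easier to reach than C8. It argued that the two methyl groups on C8 should hold C5 back. By the same mistake about the ylide, it judged C5 to be the less nucleophilic end. It expected C1-C3 to be the shorter of the two at the transition state, and it expected C5-C8 to be the longer.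

Then I take the look of the transition state. The forecaster argued that both forming bonds would still be long there. It reasoned that a ring closure making two strong sigma bonds should release energy. It concluded that the transition state should sit early on the path.

Now I open the calculation. I need a convention before any energy. Energies are given in electronic energy at M06-2X/def2-TZVP//B3LYP-D3(BJ)/def2-SVP in the gas phase and a barrier is counted from the complex of the two partners, unless something else is named.

How high is the pass from the complex to the ring? Level after level on the same structures (the saddle point and the minima on both sides, from B3LYP-D3(BJ)/def2-SVP), the barrier in electronic energy above the complex of the two partners in the gas phase reads 5.9 kcal/mol at B3LYP-D3(BJ)/def2-SVP, 5.1 kcal/mol at M06-2X/6-31G(d), 6.1 kcal/mol at PBE0-D3(BJ)/def2-TZVP, 7.5 kcal/mol at ωB97X-D/6-311+G(d,p) and 7.9 kcal/mol at M06-2X/def2-TZVP. The blind forecast of 14.0 kcal/mol for the barrier in electronic energy above the complex of the two partners at M06-2X/def2-TZVP//B3LYP-D3(BJ)/def2-SVP in the gas phase turned out 6.1 kcal/mol too high.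

Past the saddle point I reach the ring, with a reaction energy of -59.5 kcal/mol between the minima at the two ends of the path, in electronic energy at M06-2X/def2-TZVP//B3LYP-D3(BJ)/def2-SVP in the gas phase.

What does each partner pay to reach the saddle point? The electronic distortion energy of partner B at B3LYP-D3(BJ)/def2-SVP in the gas phase, 8.2 kcal/mol, is larger than that of partner A, 5.9 kcal/mol. Beside those two stands an electronic interaction energy of -15.9 kcal/mol between the two distorted partners at the transition state at B3LYP-D3(BJ)/def2-SVP in the gas phase.

I also compare the frontier orbitals of the partners. The gap from the HOMO of partner B to the LUMO of partner A at B3LYP-D3(BJ)/def2-SVP, 6.8 eV, is larger than the gap from the HOMO of partner A to the LUMO of partner B at B3LYP-D3(BJ)/def2-SVP, 4.4 eV.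

Is there an intermediate on the way? The path has a single stage. Along the path C1-C3 and C5-C8 change together.

Now the geometry of the saddle point, one forming bond at a time. The optimised structure has a C5-C8 distance of 2.49 Å at the transition state. The forecast of 2.40 Å for C5-C8 turned out 0.09 Å too short, which counts as a hit.

The other forming bond comes next, and here the structure has a C1-C3 distance of 2.43 Å. The forecast of 2.20 Å for C1-C3 turned out 0.23 Å too short.

In the closed ring I find a C5-C8 distance of 1.57 Å at the product end of the path and a C1-C3 distance of 1.53 Å.

I go back to the saddle point for its electrons. Charges are IAO charges and bond orders are Wiberg bond orders in the IAO basis, at B3LYP-D3(BJ)/def2-SVP.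

I begin with the two carbon ends of partner A. At C5 I set a charge of -0.39 e on C5 at the reactant end of the path beside a charge of -0.31 e on C5 at the transition state. At C1 I set a charge of -0.38 e on C1 at the reactant end of the path beside a charge of -0.28 e on C1 at the transition state.

The bonds already present come next. At the saddle point I find a bond order of 1.34 for C5-N2, a bond order of 1.60 for C8-C3 and a bond order of 1.35 for N2-C1.

Then the two new bonds. They show a bond order of 0.24 for C5-C8 and a bond order of 0.25 for C1-C3. On average the two forming bonds stand at 24% of their change in bond order. The blind forecast that the transition state would be early holds: this is an early transition state.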